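`[CH2:5]=[N+:6]=[N-:2].C=CCN1C(=O)[CH:4]=[CH:3]C1=O`

The ring in which the bonds change at the saddle point holds five atoms, C5, N6, N2, C3 and C4, in the reaction `[CH2:5]=[N+:6]=[N-:2].C=CCN1C(=O)[CH:4]=[CH:3]C1=O>>C=CCN1C(=O)[C@@H:4]2[CH2:5][N:6]=[N:2][C@@H:3]2C1=O`. Three of them belong to `[CH2:5]=[N+:6]=[N-:2]`, an open chain. C5 is a methylene carbon doubly bonded to N6; N6 carries a formal positive charge and is doubly bonded to N2; and N2, the terminal atom, carries a formal negative charge. The other two belong to the imide `C=CCN1C(=O)[CH:4]=[CH:3]C1=O`, where C3 and C4 are the doubly bonded carbons of a five-membered ring. Each of them bears one hydrogen and is attached to a carbonyl carbon, and the two carbonyl carbons are joined through the ring nitrogen, which carries an allyl group. The imide thus holds two carbon-carbon double bonds, the one in the ring and the terminal one of the allyl group. The product shows which of them reacts: the allyl group comes through unchanged, and C3 and C4 take up the new bonds. C5 bonds to C4 and N2 bonds to C3. The imide is symmetric as drawn, so C3 and C4 are equivalent, and joining C5 to C3 in place of C4 leads to the same constitution. C5-C4 and N2-C3 form in the same step. C4-C3 drops to a single bond, and C5-N6 drops to a single bond. N6-N2 is drawn as a double bond on both sides of the arrow. In the product the formal charges on N6 and N2 are gone, and the chain of C5, N6 and N2 lies within a new ring that shares C3 and C4 with the imide ring. C5 stands as a methylene group between C4 and N6, and C3 and C4 each keep one hydrogen. Both carbonyl groups and the ring nitrogen stand unchanged as drawn.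

No structure was relaxed in a solvent: each number there rests on single points at the gas-phase geometries and is set against the gas phase; energies are electronic, at B3LYP-D3(BJ)/def2-SVP, the barrier counted from the complex of the two partners; 0.5 kcal/mol or less counts as about the same. The calculation gives this step a barrier of 11.3 kcal/mol in the gas phase. For acetonitrile, the conductor-like model lowers the barrier by 2.1 kcal/mol; SMD lowers it by 1.6 kcal/mol. For toluene, the conductor-like model lowers the barrier by 1.0 kcal/mol; SMD lowers it by 0.5 kcal/mol: the second counts as about the same as in the gas phase. Of the two solvents in the conductor-like model, acetonitrile gives the lower barrier, by 1.1 kcal/mol. By charge is meant the IAO charge. The labelled atoms are C5, N6 and N2 of the open chain and C3 and C4 of the imide ring, and at them C5-C4 and N2-C3 form, and C5-N6 and C4-C3 drop to single bonds. Signs aside, the labelled atoms bear 0.23 e less charge at the transition state than at the reactant end of the path. Of every 100 of the 7,221 steps computed alike whose labelled atoms bear over 0.10 e less charge, signs aside, at the transition state, acetonitrile in the conductor-like model lowers the barrier in 31, leaves it about the same in 37 and raises it in 32: this step is one of the 31 with the lower barrier; in SMD acetonitrile lowers this step's barrier.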